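How high is the barrier of this step, and which of its numbers do I quote?

Look first at what sits on the reacting atoms in `C/[C:3](c1cccc(F)c1)=[S+:4]\[O-:9].FC(F)(F)[C:6]#[CH:8]>>C[C@:3]1(c2cccc(F)c2)[S:4][O:9][CH:8]=[C:6]1C(F)(F)F`. C3 carries a methyl group and a fluorinated phenyl ring, and it is double-bonded to S4, which carries O9. In the alkyne, C6 carries the trifluoromethyl group and C8 carries one hydrogen. Two bonds form, C3-C6 and O9-C8, so a five-membered ring closes that holds S4 as well.

As drawn, from left to right, this step is a 1,3-dipolar cycloaddition of a sulfine (a thiocarbonyl oxide) to an alkyne.

The forecaster reasoned that the sulfine was a stabilized dipole and the alkyne electron-poor. The forecaster judged the electronic match reasonable but not strong. The forecaster guessed a barrier from that match. For the overall energy, the forecaster reasoned that two pi bonds were traded for two sigma bonds. The weak sulfur-oxygen single bond in the ring should limit the gain. The sulfine would also lose its stabilization. The forecaster expected a clearly downhill but moderate reaction energy.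

Now for the numbers, starting with their convention: energies are given in electronic energy at ωB97M-V/def2-TZVP//B3LYP-D3(BJ)/def2-SVP in the gas phase, unless something else is named, and a barrier is counted from the separated molecules. The calculation gives a barrier in electronic energy above the separated molecules at ωB97M-V/def2-TZVP//B3LYP-D3(BJ)/def2-SVP in the gas phase that comes to 17.5 kcal/mol. On that height, the blind forecast of 17.0 kcal/mol for the barrier in electronic energy above the separated molecules at ωB97M-V/def2-TZVP//B3LYP-D3(BJ)/def2-SVP in the gas phase came out 0.5 kcal/mol too low, which counts as a hit.

Keep the same saddle point and change the kind of energy. The next entry is a barrier in electronic energy with zero-point energy above the separated molecules at ωB97M-V/def2-TZVP//B3LYP-D3(BJ)/def2-SVP in the gas phase that comes to 18.7 kcal/mol. Enthalpy brings a barrier in enthalpy above the separated molecules at ωB97M-V/def2-TZVP//B3LYP-D3(BJ)/def2-SVP in the gas phase that comes to 18.1 kcal/mol. Free energy comes as a barrier in free energy (harmonic, 1 atm) above the separated molecules at ωB97M-V/def2-TZVP//B3LYP-D3(BJ)/def2-SVP in the gas phase that comes to 31.7 kcal/mol. The treatment of the low modes gives a barrier in free energy (low modes after Grimme, 1 atm) above the separated molecules at ωB97M-V/def2-TZVP//B3LYP-D3(BJ)/def2-SVP in the gas phase that comes to 32.6 kcal/mol.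

For dissolved molecules the standard state of a free energy is a concentration of unit molarity, not a pressure of an atmosphere. That choice gives a barrier in free energy (harmonic, 1 M) above the separated molecules at ωB97M-V/def2-TZVP//B3LYP-D3(BJ)/def2-SVP in the gas phase that comes to 29.8 kcal/mol. With the low modes treated as well, the step has a barrier in free energy (low modes after Grimme, 1 M) above the separated molecules at ωB97M-V/def2-TZVP//B3LYP-D3(BJ)/def2-SVP in the gas phase that comes to 30.7 kcal/mol.

Now keep the geometries and change the method. Side by side, the barrier in electronic energy above the separated molecules in the gas phase, always with the saddle point and the minima on both sides as optimised at B3LYP-D3(BJ)/def2-SVP, comes to 6.8 kcal/mol at B3LYP-D3(BJ)/def2-SVP, 16.3 kcal/mol at B3LYP-D3(BJ)/def2-TZVP, 6.8 kcal/mol at PBE0-D3(BJ)/def2-SVP, 11.8 kcal/mol at ωB97X-D/def2-SVP and 17.5 kcal/mol at ωB97M-V/def2-TZVP. Taking each against the geometry's own method, going from B3LYP-D3(BJ)/def2-SVP to B3LYP-D3(BJ)/def2-TZVP//B3LYP-D3(BJ)/def2-SVP, in electronic energy in the gas phase, raises the barrier, counted from the separated molecules, by 9.5 kcal/mol. In the same way, going from B3LYP-D3(BJ)/def2-SVP to PBE0-D3(BJ)/def2-SVP//B3LYP-D3(BJ)/def2-SVP, in electronic energy in the gas phase, moves the barrier, counted from the separated molecules, by 0.0 kcal/mol, which counts as about the same. The third comparison is this: going from B3LYP-D3(BJ)/def2-SVP to ωB97X-D/def2-SVP//B3LYP-D3(BJ)/def2-SVP, in electronic energy in the gas phase, raises the barrier, counted from the separated molecules, by 5.0 kcal/mol.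

Last, see where the step leads. The step ends on a -47.8 kcal/mol reaction energy in electronic energy between the minima at the two ends of the path at ωB97M-V/def2-TZVP//B3LYP-D3(BJ)/def2-SVP in the gas phase. The optimisation method has a -55.3 kcal/mol reaction energy in electronic energy between the minima at the two ends of the path at B3LYP-D3(BJ)/def2-SVP in the gas phase. The separated species show a -54.3 kcal/mol reaction energy in electronic energy between the separate, relaxed molecules of the two sides at ωB97M-V/def2-TZVP//B3LYP-D3(BJ)/def2-SVP in the gas phase. The blind forecast of -30.0 kcal/mol for the reaction energy in electronic energy between the separate, relaxed molecules of the two sides at ωB97M-V/def2-TZVP//B3LYP-D3(BJ)/def2-SVP in the gas phase came out 24.3 kcal/mol too high.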